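I read the drawing. The six-membered ring of `COC(=O)[c:2]1c(=O)o[cH:4][cH:9][cH:3]1` holds one oxygen. C2 carries the ester group. C2 also sits beside the ring carbonyl carbon. C4 is bonded to the ring oxygen and carries one hydrogen. C3 and C9 each carry one hydrogen and link C2 to C4. The partner is `C/[CH:7]=[CH:8]/C`. C7 and C8 are joined by the double bond, and each carries one methyl group. So one reacting end of the ring bears the ester group, and the other bears the ring oxygen.

I write the step out: `COC(=O)[c:2]1c(=O)o[cH:4][cH:9][cH:3]1.C/[CH:7]=[CH:8]/C>>COC(=O)[C@@:2]12C(=O)O[C@@H:4]([CH:9]=[CH:3]1)[C@H:8](C)[C@H:7]2C`.

The step drawn here, read from left to right, is a Diels-Alder reaction of a 2-pyrone with an alkene.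

Now I count the changes. Two bonds form. C2-C7 forms. C4-C8 forms. C7-C8 drops to a single bond. C2-C3 drops to a single bond. C9-C4 drops to a single bond. C3-C9 rises to a double bond. In the product C2 holds four carbons: the ester carbon, the ring carbonyl carbon, C3 and C7. The ester group stays on C2. C4 holds the ring oxygen, one hydrogen, C9 and C8. The methyl groups stay on C7 and C8. Three links then join C2 and C4: the carbonyl carbon with the oxygen, C3 with C9, and C7 with C8.

Numbers come next, so I fix their terms. What follows is electronic energy at B3LYP-D3(BJ)/def2-SVP in the gas phase wherever nothing else is named, with each barrier counted from the complex of the two partners. Bond orders are Wiberg bond orders in the IAO basis.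

The path runs in one stage. The atoms to watch are C2, C7, C4 and C8. 26% into the stretch of the path in which the bonds change, the electronic energy at B3LYP-D3(BJ)/def2-SVP in the gas phase stands at 19.0 kcal/mol above the complex of the two partners; C2-C7 is 2.52 Å long (bond order 0.13), C4-C8 is 2.33 Å long (0.20).

Where does the transition state lie? The transition state comes at 45% of the stretch of the path in which the bonds change. Judged by how far the bond changes have come, the transition state is early.

How high is it? The calculation gives a 23.1 kcal/mol barrier in electronic energy above the complex of the two partners at B3LYP-D3(BJ)/def2-SVP in the gas phase. Beside it stands a 24.8 kcal/mol barrier in electronic energy above the complex of the two partners at ωB97M-V/def2-TZVP//B3LYP-D3(BJ)/def2-SVP in the gas phase.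

I go on along the path and look at C2-C7 and C4-C8 once more. 73% into the stretch of the path in which the bonds change, the electronic energy at B3LYP-D3(BJ)/def2-SVP in the gas phase stands at 9.3 kcal/mol above the complex of the two partners; C2-C7 is 2.10 Å long (bond order 0.63), C4-C8 is 1.72 Å long (0.84). At 73% of that stretch the path is not yet at its end: the energy there lies 26.9 kcal/mol above the minimum at the product end of the path. The step carries a -17.6 kcal/mol reaction energy in electronic energy between the minima at the two ends of the path at B3LYP-D3(BJ)/def2-SVP in the gas phase. B3LYP-D3(BJ)/def2-SVP puts this step's reaction energy too high: on the same geometries ωB97M-V/def2-TZVP gives -25.9 kcal/mol.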